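`C[C@@:8]1(CC#N)[CH2:9][O:2][C:4]1=O>>C[C:8](CC#N)=[C:4]=O.[CH2:9]=[O:2]`

`C[C@:8]1(c2ccncc2)[CH2:9][O:2][C:4]1=O>>C[C:8](c1ccncc1)=[C:4]=O.[CH2:9]=[O:2]`

Each of the two reactions drawn here, read from left to right, is a [2+2] cycloreversion of a beta-lactone to a ketene and a carbonyl compound.

One change separates the two structures: the group on C8 is a cyanomethyl group in the cyanomethyl member and a 4-pyridyl group in the 4-pyridyl member. Each reactant is a beta-lactone, with a four-membered ring. Going round that ring, the atoms are C8, C9, O2 and C4. C4 carries the carbonyl oxygen, C9 is a ring methylene, and C8 bears a methyl group and the varied group besides its two ring bonds. In the cyanomethyl member, a methylene links C8 to the cyano group. In the 4-pyridyl member, the pyridine carbon opposite the ring nitrogen is bonded straight to C8. The reacting bonds are the same in both reactions: C8-C9 breaks and O2-C4 breaks, while C8-C4 rises to a double bond and C9-O2 rises to a double bond. The varied group therefore sits directly on a reacting atom, C8, one end of the breaking C8-C9 bond. C8, C4 and the carbonyl oxygen become the ketene, with the methyl group and the varied group on C8. C9 and O2 become formaldehyde.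

The level and the medium stay the same throughout: B3LYP-D3(BJ)/def2-SVP, in the gas phase; both kinds of energy are computed on one set of geometries, optimised at B3LYP-D3(BJ)/def2-SVP, with the harmonic frequencies from there; gaps of 1.0 kcal/mol or less are left uncalled; the zero of both barriers is the reactant at its lowest located minimum; to get the zero-point-corrected energy, the harmonic vibrations' zero-point energy is added to the electronic energy.

The barriers in electronic energy are 61.0 kcal/mol for the cyanomethyl member and 57.0 kcal/mol for the 4-pyridyl member: the 4-pyridyl member has the lower barrier, by 4.0 kcal/mol.

In the zero-point-corrected energy one finds a barrier of 57.6 kcal/mol for the cyanomethyl member and of 53.2 kcal/mol for the 4-pyridyl member; the 4-pyridyl member's is the lower by 4.4 kcal/mol.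

Between electronic energy and the zero-point-corrected energy the two barriers move by -3.4 kcal/mol (the cyanomethyl member) and -3.8 kcal/mol (the 4-pyridyl member); the gap, the 4-pyridyl member's barrier less the cyanomethyl member's, goes from -4.0 kcal/mol to -4.4 kcal/mol: a move of 0.4 kcal/mol.

Taking the counted pairs of the class together, 170 pairs of 138 reactions, the median size of a barrier's move is 3.0 kcal/mol, that of a gap's move 0.2 kcal/mol; 0.5 kcal/mol or less is the move of eight gaps in ten; 129 of the pairs have a gap that is called in electronic energy: in the zero-point-corrected energy the order is kept in 124 of these, turned round in none and too close to call in 5; this pair is among those counted.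

Turning to a further pair of the class, the gap in electronic energy stands for the gap in the zero-point-corrected energy, give or take 0.5 kcal/mol in eight cases of ten; a single barrier is another matter: its median move, 3.0 kcal/mol, is at least twice the gap's, 0.2 kcal/mol; these numbers are on the change of the kind of energy alone, not on how true the harmonic treatment is.

For this pair the gap's move is 0.4 kcal/mol: within the 0.5 kcal/mol that covers eight cases of ten; the 4-pyridyl member has the lower barrier in electronic energy and in the zero-point-corrected energy alike: the order holds.

How often such an estimate holds was counted on some computed cases of the class; for further cases it may hold less often.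

Outside that comparison, on the same geometries, the more reliable ωB97M-V/def2-TZVP gives electronic barriers of 65.5 kcal/mol for the cyanomethyl member and 64.2 kcal/mol for the 4-pyridyl member.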